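`CCC(=O)[N-:5][N+:9](C)=[CH2:6].COC[C:1]#[CH:7]`

Start with what sits on the atoms that react. In the nitrogen-containing molecule, N5 carries a propanoyl group and a formal negative charge. Its neighbour N9 carries a methyl group and a formal positive charge, and N9 is double-bonded to the methylene end C6. In the alkyne, the terminal carbon C7 keeps its hydrogen, and the inner carbon C1 bears a methoxymethyl group. Drawn out, the step is `CCC(=O)[N-:5][N+:9](C)=[CH2:6].COC[C:1]#[CH:7]>>CCC(=O)[N:5]1[N:9](C)[CH2:6][C:1](COC)=[CH:7]1`.

The step drawn here, read from left to right, is a 1,3-dipolar cycloaddition of an azomethine imine to an alkyne.

Two bonds form, C6-C1 and N5-C7. C6-N9 drops to a single bond, and the triple bond C1-C7 drops to a double bond. The methylene end joins the carbon with the methoxymethyl group, and N5 joins the terminal carbon. The product holds a five-membered ring of N5, N9, C6, C1 and C7.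

The saddle point and the minima on both sides were optimised at B3LYP-D3(BJ)/def2-SVP, and each other level is a single point on those structures. A chemist reading this wants to know two things. How far does the barrier shift from level to level? And what does the reaction energy come to at each of them?

Energies are given in electronic energy at B3LYP-D3(BJ)/def2-SVP in the gas phase and a barrier is counted from the separated molecules, unless something else is named.

At B3LYP-D3(BJ)/def2-SVP, in electronic energy, the D3(BJ) dispersion term lowers the barrier, counted from the separated molecules, by 8.0 kcal/mol. With a different functional on the same basis set, in electronic energy in the gas phase, the change from B3LYP-D3(BJ)/def2-SVP to ωB97X-D/def2-SVP//B3LYP-D3(BJ)/def2-SVP raises the barrier, counted from the separated molecules, by 2.8 kcal/mol. Keeping that functional and changing the basis set as well, in electronic energy in the gas phase, the change from B3LYP-D3(BJ)/def2-SVP to ωB97X-D/def2-TZVP//B3LYP-D3(BJ)/def2-SVP raises the barrier, counted from the separated molecules, by 5.6 kcal/mol.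

What is the barrier itself at each level? In the calculation, keeping the structures of the saddle point and of the minima on both sides as B3LYP-D3(BJ)/def2-SVP gave them, the barrier in electronic energy above the separated molecules in the gas phase is 7.7 kcal/mol at B3LYP-D3(BJ)/def2-SVP, 15.7 kcal/mol at B3LYP/def2-SVP, 10.5 kcal/mol at ωB97X-D/def2-SVP and 13.3 kcal/mol at ωB97X-D/def2-TZVP.

Now the two sides of the reaction, the separate starting molecules and the finished ring. The calculation assigns the step a reaction energy of -66.6 kcal/mol between the separate, relaxed molecules of the two sides, in electronic energy at B3LYP-D3(BJ)/def2-SVP in the gas phase. Next in the same order of levels stands a reaction energy of -59.7 kcal/mol between the separate, relaxed molecules of the two sides, in electronic energy at B3LYP/def2-SVP//B3LYP-D3(BJ)/def2-SVP in the gas phase. After it comes a reaction energy of -73.3 kcal/mol between the separate, relaxed molecules of the two sides, in electronic energy at ωB97X-D/def2-SVP//B3LYP-D3(BJ)/def2-SVP in the gas phase. The last level of the series has a reaction energy of -65.7 kcal/mol between the separate, relaxed molecules of the two sides, in electronic energy at ωB97X-D/def2-TZVP//B3LYP-D3(BJ)/def2-SVP in the gas phase.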